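`C1CO[B:9]([CH2:2][C:4]#[CH:3])O1.Fc1ccc([CH:1]=[O:5])cc1`

Start with a ring of six atoms: B9, C2, C4, C3, C1 and O5. Here is the step as drawn, with those labels on it: `C1CO[B:9]([CH2:2][C:4]#[CH:3])O1.Fc1ccc([CH:1]=[O:5])cc1>>Fc1ccc([C@H:1]([CH:3]=[C:4]=[CH2:2])[O:5][B:9]2OCCO2)cc1`. As drawn, from left to right, this step is a propargylboration of an aldehyde, in which the far end of the triple bond takes the carbonyl carbon over a ring of six.

What can you read off the structures? On the left, B9 belongs to a five-membered ring with two oxygens and carries C2. C2 is joined to C4, and C4 is the inner end of the triple bond to C3. In the other molecule, C1 is the carbonyl carbon of the aldehyde, double-bonded to O5. Which bonds change? Two bonds form, C3-C1 and B9-O5, and C2-B9 breaks. C4-C2 rises to a double bond, C3-C4 drops from a triple to a double bond, and O5-C1 drops to a single bond.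

So how high is the barrier of this step? From where do you count it? Does the answer move with the method, and with the medium around the molecules? Take these questions one at a time.

One convention comes now: here the level is ωB97M-V/def2-TZVP//B3LYP-D3(BJ)/def2-SVP in the gas phase, energies are told in electronic energy and a barrier is measured from the separated molecules, save where something else is named. For the climb to the saddle point, the calculation gives a 12.3 kcal/mol barrier above the separated molecules, in electronic energy at ωB97M-V/def2-TZVP//B3LYP-D3(BJ)/def2-SVP in the gas phase.

Is that the only honest starting point to quote? The two partners also form a complex, a minimum at the reactant end of the path. Start from that minimum and you meet a 19.9 kcal/mol barrier above the complex of the two partners, in electronic energy at ωB97M-V/def2-TZVP//B3LYP-D3(BJ)/def2-SVP in the gas phase. Now go to the method that produced the geometries. How far apart do the two zeros lie there? Counted from the complex of the two partners the barrier in electronic energy at B3LYP-D3(BJ)/def2-SVP in the gas phase is 10.4 kcal/mol higher than counted from the separated molecules. The depth of the complex is no sharp number here: in a double-zeta basis close partners borrow each other's basis functions, and that lowers both the complex and the transition state by a few kcal/mol against the separated molecules.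

Next, hold the structures fixed and change only the method. What does each method give? One set of structures, the saddle point and the minima on both sides as optimised at B3LYP-D3(BJ)/def2-SVP, gives a barrier in electronic energy above the separated molecules in the gas phase of 5.6 kcal/mol at B3LYP-D3(BJ)/def2-SVP, 14.5 kcal/mol at B3LYP/6-31G(d), 14.8 kcal/mol at ωB97X-D/def2-TZVP and 12.3 kcal/mol at ωB97M-V/def2-TZVP. And how large is each step away from the method of the geometries? In electronic energy in the gas phase, the change from B3LYP-D3(BJ)/def2-SVP to B3LYP/6-31G(d)//B3LYP-D3(BJ)/def2-SVP raises the barrier, counted from the separated molecules, by 8.9 kcal/mol. Beside it stands a second shift: in electronic energy in the gas phase, the change from B3LYP-D3(BJ)/def2-SVP to ωB97X-D/def2-TZVP//B3LYP-D3(BJ)/def2-SVP raises the barrier, counted from the separated molecules, by 9.2 kcal/mol.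

Last comes the medium. What does a continuum do to the barrier? Going from the gas phase to a conductor-like polarizable continuum model of toluene at B3LYP-D3(BJ)/def2-SVP, in electronic energy, raises the barrier, counted from the separated molecules, by 1.7 kcal/mol, and going from the gas phase to the SMD (solvation model based on density) continuum model of toluene at B3LYP-D3(BJ)/def2-SVP, in electronic energy, raises the barrier, counted from the separated molecules, by 2.0 kcal/mol. Now take the second solvent. Going from the gas phase to a conductor-like polarizable continuum model of acetonitrile at B3LYP-D3(BJ)/def2-SVP, in electronic energy, raises the barrier, counted from the separated molecules, by 2.9 kcal/mol, and going from the gas phase to the SMD (solvation model based on density) continuum model of acetonitrile at B3LYP-D3(BJ)/def2-SVP, in electronic energy, raises the barrier, counted from the separated molecules, by 3.0 kcal/mol.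

And where does the step lead? The path has a reaction energy that comes to -29.6 kcal/mol between the minima at the two ends of the path, in electronic energy at B3LYP-D3(BJ)/def2-SVP in the gas phase. The same path has a reaction energy that comes to -29.3 kcal/mol between the minima at the two ends of the path, in electronic energy at ωB97M-V/def2-TZVP//B3LYP-D3(BJ)/def2-SVP in the gas phase.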